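`c1ccc([C:9]#[N+:5][S-:2])cc1.c1coc([C:4]#[CH:3])c1>>c1ccc(-[c:9]2[n:5][s:2][cH:3][c:4]2-c2ccco2)cc1`

`c1ccc([C:9]#[N+:5][S-:2])cc1.COC[C:4]#[CH:3]>>COC[c:4]1[c:9](-c2ccccc2)[n:5][s:2][cH:3]1`

The two reactions drawn here belong to one class: read from left to right, each is a 1,3-dipolar cycloaddition of a nitrile sulfide to an alkyne.

Both the 2-furyl member and the methoxymethyl member start from the same nitrile sulfide, `[S-:2][N+:5]#[C:9]c1ccccc1`: a phenyl ring on C9, a triple bond from C9 to N5, and S2 on N5, with a formal plus charge on N5 and a formal minus charge on S2. Its partner is a terminal alkyne in both members, with the triple bond between C3 and C4 and a hydrogen on C3. Two bonds form in each reaction, C9-C4 and S2-C3, and none breaks. Every atom of the two starting molecules stays in the product. C9-N5 and C4-C3, drawn as triple bonds in the starting materials, end up as bonds of a ring.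

The one group that changes stands on C4, an atom of the new bond C9-C4. The alkyne of the 2-furyl member is `[CH:3]#[C:4]c1ccco1`. Its 2-furyl group is a five-membered ring with one oxygen. That ring is joined to C4 through the ring carbon beside the oxygen. The alkyne of the methoxymethyl member is `[CH:3]#[C:4]COC`, where a methylene carbon stands on C4 and carries a methoxy group.

Each product is an isothiazole, a five-membered ring with sulfur and nitrogen side by side. Around that ring the atoms run S2, C3, C4, C9, N5. C9 keeps the phenyl ring, C3 keeps its hydrogen, and C4 keeps the 2-furyl group in the one product and the methoxymethyl group in the other.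

The geometries come from B3LYP-D3(BJ)/def2-SVP for both levels; all barriers here are electronic energies in the gas phase; gaps of 1.0 kcal/mol or less are left uncalled; either member's barrier starts from the separated molecules.

For the 2-furyl member the barrier at M06-2X/def2-TZVP is 11.7 kcal/mol, for the methoxymethyl member it is 12.9 kcal/mol; between the two lies a gap of 1.2 kcal/mol, the 2-furyl member being the lower.

The 2-furyl member comes to a barrier of 9.5 kcal/mol at ωB97M-V/def2-TZVP, the methoxymethyl member to one of 10.8 kcal/mol: the 2-furyl member has the lower barrier, by 1.3 kcal/mol.

With the change of level the 2-furyl member's barrier moves by -2.2 kcal/mol and the methoxymethyl member's by -2.1 kcal/mol; the gap, the methoxymethyl member's barrier less the 2-furyl member's, goes from +1.2 kcal/mol to +1.3 kcal/mol: a move of 0.1 kcal/mol.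

Among 434 counted pairs that 325 reactions of the class form, the median size of a barrier's move is 2.0 kcal/mol, that of a gap's move 0.1 kcal/mol; 0.4 kcal/mol or less is the move of eight gaps in ten; of the 162 pairs whose gap is called at M06-2X/def2-TZVP, the order at ωB97M-V/def2-TZVP is the same in 135, the reverse in none and too close to call in 27; this pair is one of those counted.

Should a further pair of this class come up, the gap at M06-2X/def2-TZVP carries over to ωB97M-V/def2-TZVP as it is, within 0.4 kcal/mol in eight cases of ten; a single barrier is another matter: its median move, 2.0 kcal/mol, is at least twice the gap's, 0.1 kcal/mol; none of these numbers says how accurate either level is.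

The gap of this pair moves by 0.1 kcal/mol, which lies within the 0.4 kcal/mol that covers eight cases of ten; the order of the two holds, with the 2-furyl member the lower at M06-2X/def2-TZVP as at ωB97M-V/def2-TZVP.

How often such an estimate holds was counted on some computed cases of the class; for further cases it may hold less often.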